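The step as drawn is `C/[C:5]([C:4](=[OH+])[CH:8]=[CH2:1])=[CH:3]\C>>C[C:5]1=[C:4](O)[CH+:8][CH2:1][C@H:3]1C`. The two carbons that must join are not alike. C1 is a methylene end with no substituent, while C3 carries a methyl group and one hydrogen. The neighbour of C3 is C5, which carries a second methyl group; the neighbour of C1 is C8, which carries one hydrogen. C4 stands between C5 and C8 and bears the oxygen, drawn with its proton and the formal positive charge. As drawn, from left to right, this step is a Nazarov cyclisation.

The product holds a five-membered ring. Its members, in order around the ring, are C1, C8, C4, C5 and C3. The oxygen on C4 is neutral there, the formal positive charge stands on C8, and C3 is drawn with a defined configuration. One bond forms, C1-C3. C1-C8 drops to a single bond, C5-C3 drops to a single bond, C4-C5 rises to a double bond, and the bond from C4 to the oxygen drops to a single bond. C8-C4 is drawn single on both sides. Bond orders are Wiberg bond orders in the IAO basis and charges are IAO charges, at B3LYP-D3(BJ)/def2-SVP.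

Several questions are open from these structures. How long is C1-C3 at the transition state, and what bond order has it reached? What has happened by then to the two carbon-carbon double bonds, and to C8-C4, which the drawing leaves unchanged? Does charge move onto or off the two joining carbons on the way there? How high is the climb, and where does the step end?

The calculation locates a C1-C3 distance of 2.13 Å at the transition state, with a C1-C3 bond order of 0.42. C1-C3 has made 40% of its change in bond order. The path closes with a C1-C3 distance of 1.54 Å at the product end of the path. The neighbouring bonds carry a C1-C8 bond order of 1.44 at the transition state, a C5-C3 bond order of 1.36 and a C8-C4 bond order of 1.35. The methylene end has a charge of -0.16 e on C1 at the reactant end of the path beside a charge of -0.19 e on C1 at the transition state. The other joining carbon has a charge of 0.01 e on C3 at the reactant end of the path beside a charge of -0.02 e on C3 at the transition state. As to the place of this point between reactant and product, this is an early transition state, and the path has a single stage.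

The energies remain. What follows is enthalpy at ωB97M-V/def2-TZVP on geometries from B3LYP-D3(BJ)/def2-SVP in the gas phase wherever nothing else is named, with each barrier counted from the reactant at its lowest located minimum. The climb comes out as a 14.8 kcal/mol barrier in enthalpy above the reactant at its lowest located minimum at ωB97M-V/def2-TZVP//B3LYP-D3(BJ)/def2-SVP in the gas phase. For the step as a whole, the calculation has a -8.1 kcal/mol reaction energy in enthalpy between the separate, relaxed molecules of the two sides at ωB97M-V/def2-TZVP//B3LYP-D3(BJ)/def2-SVP in the gas phase.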